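I start with what is drawn. The reactant is `C[C:2](O)([OH:9])/[N+:8]([O-])=[N:3]/N`. C2 is a carbon with four single bonds: one to a methyl group, one to a hydroxyl group that takes no part, one to the hydroxyl oxygen O9 that bears H9, and one to N8. N8 carries a formal positive charge and an oxide oxygen with a formal negative charge. N8 is double-bonded to N3. N3 bears an amino group.

The products are `C[C:2](O)=[O:9]` and `N[NH:3][N:8]=O`. I compare the two sides bond by bond. C2-N8 breaks. O9-H9 breaks. N3-H9 forms. C2-O9 rises to a double bond, N3-N8 drops to a single bond, and the bond from N8 to its oxide oxygen rises to a double bond. That leaves the acid on one side and a chain of three nitrogens ending in a nitroso group on the other.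

Now I count the ring. H9, O9, C2, N8, N3, and back to H9. The reacting atoms form a ring of five atoms at the transition state. The hydrogen travels across this ring from oxygen to nitrogen while the carbon lets go of nitrogen.

My questions. Where on the path does the transition state lie? Does the hydrogen leave O9 as it arrives at N3, or in separate moves? How high is the barrier?

I need two conventions. On the bonds, by bond order is meant the Wiberg bond order in the IAO basis. On the energies, what follows is electronic energy at B3LYP-D3(BJ)/def2-SVP in the gas phase wherever nothing else is named, with each barrier counted from the minimum at the reactant end of the path.

I walk the path from the reactant end. At my first stop I look at three things: the distance from H9 to N3, the grip of O9 on H9, and the length of the link from C2 to N8. In the calculation, 26% into the stretch of the path in which the bonds change, the electronic energy at B3LYP-D3(BJ)/def2-SVP in the gas phase stands at 7.5 kcal/mol above the minimum at the reactant end of the path; N3-H9 is 1.66 Å long (bond order 0.16), C2-N8 is 1.77 Å long (0.62), O9-H9 is 1.00 Å long (0.70).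

Next I want the top. Where is it? On the computed path, the transition state comes at 64% of the stretch of the path in which the bonds change. I stop right there and look at the same three bonds again, with my eye on where H9 stands between its two partners. At this stop, 64% into the stretch of the path in which the bonds change, the electronic energy at B3LYP-D3(BJ)/def2-SVP in the gas phase stands at 16.0 kcal/mol above the minimum at the reactant end of the path; N3-H9 is 1.29 Å long (bond order 0.45), C2-N8 is 2.01 Å long (0.35), O9-H9 is 1.19 Å long (0.42).

How do the three changes compare at this place? By the computed bond orders, N3-H9, C2-N8 and O9-H9 are about equally far along at the transition state. As for its place, judged by how far the bond changes have come, the transition state is central.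

Now the hydrogen question. For the two bonds to H9, along the path O9-H9 and N3-H9 change together. Is there a pause anywhere on the way? In the computed profile, the path has a single stage.

Now the height. The top of this path corresponds to a barrier in electronic energy above the minimum at the reactant end of the path at B3LYP-D3(BJ)/def2-SVP in the gas phase that comes to 16.0 kcal/mol. A second energy evaluation on the same geometries yields a barrier in electronic energy above the minimum at the reactant end of the path at ωB97M-V/def2-TZVP//B3LYP-D3(BJ)/def2-SVP in the gas phase that comes to 19.7 kcal/mol.

One stop remains, near the product end. There I look at the separation of the two fragments along C2 and N8, and at what remains between O9 and H9. Near that end, 97% into the stretch of the path in which the bonds change, the electronic energy at B3LYP-D3(BJ)/def2-SVP in the gas phase stands at 4.3 kcal/mol above the minimum at the reactant end of the path; N3-H9 is 1.03 Å long (bond order 0.79), C2-N8 is 2.20 Å long (0.13), O9-H9 is 1.73 Å long (0.08).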